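Which bonds are made and broken, and what stands at the reacting atoms, in the step `FC(F)CC[C:1](CCC(F)F)=[O+:6][O-:8].[NH3:5]>>FC(F)CC[C:1](CCC(F)F)([O:6][OH:8])[NH2:5]`?

As drawn, from left to right, this step is an addition of an N-H bond across a carbonyl oxide.

C1-N5 forms, O8-H5 forms and N5-H5 breaks, while C1-O6 drops to a single bond. The carbonyl oxide on the left is `[O-:8][O+:6]=[C:1](CCC(F)F)CCC(F)F`. Its C1 carries a double bond to O6, a central oxygen with a formal positive charge, and O6 is bonded to the terminal O8, which has a formal negative charge. Two identical chains stand on C1, each of three carbons and each ending in a difluoromethyl group, and C1 itself bears no hydrogen. Beside this molecule stands ammonia, `[NH3:5]`, in which N5 holds three hydrogens, H5 among them. The right side has one molecule, `[NH2:5][C:1](CCC(F)F)(CCC(F)F)[O:6][OH:8]`, and no atom in it has a formal charge. In this product C1 is a carbon with four single bonds, and N5 is the nitrogen of an amino group attached to it. O6 and O8 now form a hydroperoxy group, with the former H5 on the terminal O8, and this group shares C1 with the amino group.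

For both reaction energies the reactant side's energy is taken off the product side's: a difference between the separate, relaxed molecules of the two sides; the class is one in which two molecules become one; everything here is at B3LYP-D3(BJ)/def2-SVP in the gas phase, the geometries and harmonic frequencies too; each species counts as an ideal gas at 1 atm, 298.15 K; what is called the entropy term is minus the temperature times the change of entropy: plus where entropy is lost, minus where it is gained.

This step has an electronic reaction energy of -41.8 kcal/mol; in free energy it stands at -28.2 kcal/mol: a correction of +13.6 kcal/mol.

By itself the entropy term is +10.6 kcal/mol: of two molecules' translation and rotation only one molecule's is left in the product; the remaining +3.0 kcal/mol of the correction comes from zero-point energy and thermal enthalpy.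

Taking every class together, over 30,148 computed steps in which two molecules become one, none larger than 28 non-hydrogen atoms, the corrections have their median at +18.1 kcal/mol; +16.0 kcal/mol to +19.8 kcal/mol holds four in five; for a similar step of a class not counted here the rule by the count of molecules says: add 18.1 kcal/mol to its electronic reaction energy; margin 2.1 kcal/mol. That margin comes from the classes counted, most of them cycloadditions, and does not hold for every class: many steps that join two molecules add only about 15 kcal/mol.

For the 41 steps counted in this class alone the correction has a median of +15.8 kcal/mol and spans +13.9 kcal/mol to +17.2 kcal/mol in four cases of five; this step lies under that range.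

The class's rule gives a further step's reaction energy in free energy as its electronic reaction energy plus 15.8 kcal/mol, and its margin is 1.9 kcal/mol, that range's farthest reach from its median, which covers at least four in five of the counted steps; neither margin says how accurate a reaction energy is at this level: each measures the spread of the correction.

Here the rule by the count of molecules yields -23.7 kcal/mol and the calculation -28.2 kcal/mol: a gap of 4.5 kcal/mol, outside that rule's margin of 2.1 kcal/mol.

The class's rule, worked likewise: -41.8 kcal/mol plus 15.8 kcal/mol gives -26.0 kcal/mol, and that lies 2.2 kcal/mol from the computed -28.2 kcal/mol, outside the class's margin of 1.9 kcal/mol; here the class's rule comes nearer.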